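I start with what is drawn: `C=C[N:4]=[N+:5]=[N-:9].FC[C:6]#[CH:2]>>C=C[n:4]1[n:5][n:9][c:6](CF)[cH:2]1`. The azide `C=C[N:4]=[N+:5]=[N-:9]` meets the alkyne `[CH:2]#[C:6]CF`. In the second member the azide is `[N-:9]=[N+:5]=[N:4]c1c(F)c(F)c(F)c(F)c1F`, and the alkyne stays the same. Two bonds form, N4-C2 and N9-C6, and they close a five-membered ring. The one group that changes sits on N4. I note that N4 is itself a reacting atom: vinyl in one member, pentafluorophenyl in the other. C2 carries a hydrogen and C6 carries the fluoromethyl group in both.

What should the change do? The forecaster reasoned that the vinyl group would do little to lower the azide orbitals that accept electron density from the alkyne. The forecaster reasoned that the five fluorines would pull electron density from N4 and lower that acceptor orbital. It thought the two ortho fluorines would twist the ring, and it expected less conjugation to be lost on bending. The forecaster concluded that the pentafluorophenyl member would have the lower barrier, and it also guessed a size for the gap.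

Unless the sentence names something else, read every energy as electronic energy at ωB97M-V/def2-TZVP on geometries from B3LYP-D3(BJ)/def2-SVP in the gas phase and every barrier as measured from the separated molecules. The direction comes first: the blind forecast that the pentafluorophenyl member would have the lower barrier holds: the barrier in electronic energy above the separated molecules at ωB97M-V/def2-TZVP//B3LYP-D3(BJ)/def2-SVP in the gas phase for the vinyl member, 18.4 kcal/mol, is higher than that for the pentafluorophenyl member, 16.2 kcal/mol. As for the size, the blind forecast of 1.5 kcal/mol for the gap by which the pentafluorophenyl member would lie below the other, both barriers taken in electronic energy above the separated molecules at ωB97M-V/def2-TZVP//B3LYP-D3(BJ)/def2-SVP in the gas phase, came out 0.7 kcal/mol too small, which counts as a hit. Going from the vinyl member to the pentafluorophenyl member, the barrier in electronic energy above the separated molecules at ωB97M-V/def2-TZVP//B3LYP-D3(BJ)/def2-SVP in the gas phase of the pentafluorophenyl member lies 2.2 kcal/mol below that of the vinyl member.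

Now I look inside each transition state. By bond order is meant the Wiberg bond order in the IAO basis, by charge the IAO charge, at B3LYP-D3(BJ)/def2-SVP. The group stands on N4, and my next question goes to N4-C2 and its partner N9-C6. At the transition state of the vinyl member, N4-C2 and N9-C6 are about equally far along. I take the other member the same way: N9-C6 and N4-C2 are about equally far along at the transition state of the pentafluorophenyl member. Where on the path do these structures stand? The transition state is early in both members. I set the two members side by side, atom by atom: the two members are about the same in the share of its change in bond order that N4-C2 has made, the share of its change in bond order that N9-C6 has made, the charge on N4, the charge on N9, the charge on C2 and the charge on C6, all at the transition state.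

Where does the step end? The reaction energy in electronic energy between the separate, relaxed molecules of the two sides at ωB97M-V/def2-TZVP//B3LYP-D3(BJ)/def2-SVP in the gas phase for the pentafluorophenyl member, -72.3 kcal/mol, is higher than that for the vinyl member, -74.4 kcal/mol.

One check remains. The barrier in electronic energy above the separated molecules at B3LYP-D3(BJ)/def2-SVP in the gas phase for the vinyl member, 12.2 kcal/mol, is higher than that for the pentafluorophenyl member, 10.3 kcal/mol.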